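A: Start with what is drawn. The reactant is `C=[C:8]([N:9]=[C:5]=O)[NH:6]C`. C8 is the inner carbon of a terminal alkene, and it bears two nitrogen groups: the methylamino nitrogen N6, which also bears a hydrogen, and the isocyanate nitrogen N9. C5 is the isocyanate carbon, with N9 on one side and the oxygen on the other.

B: And the product?

A: `C=[C:8]=[N:9][C:5](=O)[NH:6]C`. The methylamino group now sits on C5, which remains a carbonyl carbon, and C8 lies between two double bonds, one to the methylene end and one to N9.

B: Then read the bond changes off the two drawings.

A: N6-C5 forms. N6-C8 breaks. N9-C5 drops to a single bond, and C8-N9 rises to a double bond. The oxygen and the methylene end keep their neighbours.

B: So the amino group moves from one carbon to the other across N9. What ring do the reacting atoms make on the way?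

A: N6, C8, N9 and C5 form a ring of four atoms at the transition state.

B: My questions, then. How high is the climb? Where along the bond changes does the top lie? What do the two bonds at N6 look like at the points we inspect?

A: Two conventions come ahead of any number. For energies, the level is B3LYP-D3(BJ)/def2-SVP in the gas phase and the energies are given in electronic energy, unless something else is named; a barrier is counted from the minimum at the reactant end of the path. For the bonds, by bond order is meant the Wiberg bond order in the IAO basis.

B: Pick a point inside the stretch and look at N6 with its two carbon partners.

A: In the calculation, at 25% of the stretch of the path in which the bonds change the electronic energy at B3LYP-D3(BJ)/def2-SVP in the gas phase is 24.6 kcal/mol above the minimum at the reactant end of the path, with N6-C5 at 1.95 Å (bond order 0.31), N6-C8 at 1.47 Å (0.95).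

B: Next I want the top itself. The same two distances are what to watch there, beside the energy.

A: On its position, the transition state comes at 70% of the stretch of the path in which the bonds change. At that point, at 70% of the stretch of the path in which the bonds change the electronic energy at B3LYP-D3(BJ)/def2-SVP in the gas phase is 45.0 kcal/mol above the minimum at the reactant end of the path, with N6-C5 at 1.51 Å (bond order 0.87), N6-C8 at 1.98 Å (0.43).

B: How does the calculation class that position?

A: Judged by how far the bond changes have come, the transition state is late.

B: Is there a resting place anywhere between the two ends?

A: The path runs in one stage.

B: For each bond at N6, where is the midpoint of its own change?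

A: As computed, N6-C5 reaches half of its change at 45% of the stretch of the path in which the bonds change, and N6-C8 reaches half of its change at 64% of that stretch.

B: Now the height, stated as a barrier.

A: The path's own level yields a 45.0 kcal/mol barrier in electronic energy above the minimum at the reactant end of the path at B3LYP-D3(BJ)/def2-SVP in the gas phase.

B: And with the energy taken again on the same geometry?

A: The second treatment has a 42.5 kcal/mol barrier in electronic energy above the minimum at the reactant end of the path at ωB97M-V/def2-TZVP//B3LYP-D3(BJ)/def2-SVP in the gas phase.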